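Looking at `C[Si](C)(C)[C:4](C)=[N+:7]=[N-:8].Cl[C:2]#[CH:6]>>C[Si](C)(C)[C@:4]1(C)[N:7]=[N:8][CH:6]=[C:2]1Cl`, which bonds have to be made and broken, and how high is the barrier?

Two bonds have to be made: C4-C2 and N8-C6. Nothing has to be broken outright. C4-N7 drops to a single bond, and C2-C6, the triple bond between the two alkyne carbons, drops to a double bond. N7-N8 is drawn as a double bond on both sides of the arrow.

Now take the partners one at a time. In the diazo compound, C4 carries a methyl group and a trimethylsilyl group and is double-bonded to N7, and N7 is double-bonded to N8. N7 bears a formal positive charge and N8 a formal negative charge. That gives a chain of three atoms in a row, C4, N7 and N8, with C4 and N8 at its ends. The other partner has only two heavy carbons to offer: C2, which carries the chlorine, and C6, which carries the hydrogen.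

Join the ends of the chain to the two alkyne carbons, C4 to C2 and N8 to C6, and a ring closes. C4-C2 and N8-C6 form in the same step, and at the saddle point the reacting atoms form a ring of five atoms.

Walk around the product as drawn and you meet C4, N7, N8, C6 and C2 in that order. C4 now has four single bonds: to the methyl group, to the silicon, to N7 and to C2. The chlorine stays on C2, next to C4, and the hydrogen stays on C6, next to N8. Both formal charges are gone, so the product is drawn as a neutral ring with no charged atom.

With the structures clear, we can ask about the height of the barrier.

Energies are electronic, at B3LYP-D3(BJ)/def2-SVP; the barrier is counted from the complex of the two partners; each number in a solvent rests on single points at the gas-phase geometries and is set against the gas phase; 0.5 kcal/mol or less counts as about the same.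

The calculation gives this step a barrier of 15.1 kcal/mol in the gas phase.

With the conductor-like model, acetonitrile lowers the barrier by 0.2 kcal/mol; toluene lowers it by 0.1 kcal/mol: both count as about the same as in the gas phase.

With SMD, acetonitrile lowers the barrier by 0.9 kcal/mol; toluene lowers it by 0.5 kcal/mol: the second counts as about the same as in the gas phase.

The two continuum models part most for acetonitrile: SMD gives a barrier 0.7 kcal/mol lower than the conductor-like model.

By charge is meant the IAO charge.

The labelled atoms are C4, N7 and N8 of the diazo group and C2 and C6 of the alkyne; at them C4-C2 and N8-C6 form, C4-N7 drops to a single bond and C2-C6 drops to a double bond.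

At the transition state the labelled atoms bear 0.22 e less charge, signs aside, than at the reactant end of the path.

Take 100 steps computed alike whose labelled atoms bear over 0.10 e less charge, signs aside, at the transition state: acetonitrile in the conductor-like model lowers the barrier in 31 of them, leaves it about the same in 35 and raises it in 34; this step is among the 35 with about the same barrier; in SMD acetonitrile lowers this step's barrier.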